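Exam question: how does the step `FC(F)(F)c1ccc(/[CH:7]=[S+:3]/[O-:9])cc1.FC(F)(F)[C:1]#[CH:8]>>FC(F)(F)c1ccc([C@@H:7]2[S:3][O:9][C:1](C(F)(F)F)=[CH:8]2)cc1` run along its path from the two reactants to the ring, and how high is its barrier?

The answer starts from the groups on the reacting atoms. In `[O-:9]/[S+:3]=[CH:7]/c1ccc(C(F)(F)F)cc1`, C7 carries one hydrogen and a benzene ring, and that ring bears a trifluoromethyl group para to C7. S3 stands between C7 and O9, with the formal plus charge on S3 and the formal minus charge on O9. In `[CH:8]#[C:1]C(F)(F)F`, C1 carries a trifluoromethyl group and C8 carries one hydrogen. The step drawn here, read from left to right, is a 1,3-dipolar cycloaddition of a sulfine (a thiocarbonyl oxide) to an alkyne.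

Two bonds form, C7-C8 and O9-C1. Each joins one end of the chain C7, S3, O9 to one end of the triple bond. The product `FC(F)(F)[C:1]1=[CH:8][C@H:7](c2ccc(C(F)(F)F)cc2)[S:3][O:9]1` as drawn holds a ring of five atoms. Going round it, the order is C7, S3, O9, C1, C8. C7-S3 drops to a single bond. C8-C1 drops to a double bond. The formal charges on S3 and O9 are gone in the drawing. The trifluoromethyl group of the alkyne now stands on C1, next to O9, and the hydrogen stands on C8, next to C7.

For the path, barriers are counted from the complex of the two partners; unless something else is named they are given in electronic energy, in the gas phase, at B3LYP-D3(BJ)/def2-SVP. By bond order is meant the Wiberg bond order in the IAO basis, by charge the IAO charge. The bonds to watch along the path are C7-C8 and O9-C1. In the calculation, 2% into the stretch of the path in which the bonds change, the electronic energy at B3LYP-D3(BJ)/def2-SVP in the gas phase stands at 6.0 kcal/mol above the complex of the two partners; C7-C8 is 2.63 Å long (bond order 0.06), O9-C1 is 2.49 Å long (0.07).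

How high is the barrier? The computed step has a barrier in electronic energy above the complex of the two partners at B3LYP-D3(BJ)/def2-SVP in the gas phase that comes to 13.1 kcal/mol. Beside it stands a barrier in electronic energy above the complex of the two partners at ωB97M-V/def2-TZVP//B3LYP-D3(BJ)/def2-SVP in the gas phase that comes to 19.9 kcal/mol.

Where does the transition state lie? On the computed path, the transition state lies at 39% of the stretch of the path in which the bonds change. Judged by how far the bond changes have come, the transition state is early. As for the profile, the path has a single stage.

Do the two new bonds change together or one after the other? C7-C8 reaches half of its change at 51% of the stretch of the path in which the bonds change, and O9-C1 reaches half of its change at 55% of that stretch.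

The same two bonds, C7-C8 and O9-C1, are now read once more on the far side of the transition state. Then, on the computed path, 98% into the stretch of the path in which the bonds change, the electronic energy at B3LYP-D3(BJ)/def2-SVP in the gas phase stands at 40.6 kcal/mol below the complex of the two partners; C7-C8 is 1.62 Å long (bond order 0.96), O9-C1 is 1.41 Å long (1.01). The point at 98% of that stretch is not the path's end: its energy stands 20.7 kcal/mol above the minimum at the product end of the path. The calculation finds a reaction energy of -61.3 kcal/mol in electronic energy between the minima at the two ends of the path at B3LYP-D3(BJ)/def2-SVP in the gas phase. Oxidised sulfur needs a larger basis than def2-SVP. With the geometries unchanged, a better level, ωB97M-V/def2-TZVP, gives this step a reaction energy of -53.9 kcal/mol.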